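I start with the drawing. The phenyl member reacts like this: `[Cl:6][C:1][Cl:4].CC(C)(c1ccccc1)[C:7]#[CH:3]>>CC(C)(c1ccccc1)[C:7]1=[CH:3][C:1]1([Cl:6])[Cl:4]`. C1 is the carbene carbon, and it carries Cl4 and Cl6. C3 is the alkyne end and keeps its hydrogen. C7 is the inner alkyne carbon. C7 bears a quaternary carbon, and that carbon holds two methyl groups and the phenyl ring. The other member has this alkyne: `[CH:3]#[C:7]C(C)(C)OC(=O)OC`. I compare the two and find one change. The phenyl ring gives way to the methoxycarbonyloxy group, joined through oxygen to the same quaternary carbon. So the changed group sits on no reacting atom. It sits on the atom next to C7. Two bonds form, C1-C3 and C1-C7. The triple bond between C3 and C7 is drawn double in the product. The drawn product holds a three-membered ring. That much I can commit to from the structures alone.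

Now I take up what a forecaster who saw only these structures expected. The forecaster judged dichlorocarbene an electrophilic partner. The forecaster reasoned that the electron density of the triple bond would govern the barrier. The oxygen of the methoxycarbonyloxy group should pull density from the triple bond through the saturated carbon, and that should raise the barrier. The phenyl ring should pull much more weakly, and the alkyne should stay slightly richer. The forecaster expected the phenyl member to have the lower barrier. The forecaster expected the gap to be that of a remote inductive effect through one saturated carbon.

What follows is electronic energy at ωB97M-V/def2-TZVP on geometries from B3LYP-D3(BJ)/def2-SVP in the gas phase, with each barrier counted from the separated molecules, wherever nothing else is named. The blind forecast that the phenyl member would have the lower barrier holds: the barrier in electronic energy above the separated molecules at ωB97M-V/def2-TZVP//B3LYP-D3(BJ)/def2-SVP in the gas phase for the methoxycarbonyloxy member, 3.0 kcal/mol, is higher than that for the phenyl member, 1.8 kcal/mol. On the size of the gap, the blind forecast of 1.2 kcal/mol for the gap by which the phenyl member would lie below the other, both barriers taken in electronic energy above the separated molecules at ωB97M-V/def2-TZVP//B3LYP-D3(BJ)/def2-SVP in the gas phase, came out exactly right, which counts as a hit. From one member to the other, the barrier in electronic energy above the separated molecules at ωB97M-V/def2-TZVP//B3LYP-D3(BJ)/def2-SVP in the gas phase of the phenyl member lies 1.2 kcal/mol below that of the methoxycarbonyloxy member.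

I note that and turn to the transition states. The changed group stands on the carbon next to C7. So I ask about C1-C7, and then about C1-C3. I read both distances one member at a time. C1-C3 at the transition state of the phenyl member, 2.61 Å, is longer than C1-C7, 2.17 Å. C1-C3 at the transition state of the methoxycarbonyloxy member, 2.61 Å, is longer than C1-C7, 2.18 Å.

Now I want the two members side by side, bond by bond. Bond orders are Wiberg bond orders in the IAO basis, at B3LYP-D3(BJ)/def2-SVP. The two members are about the same in the C1-C3 distance, the C1-C7 distance, the share of its change in bond order that C1-C3 has made and the share of its change in bond order that C1-C7 has made, all at the transition state. As for the place of the saddle point on the path, the transition state is early in both members.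

Where does the step end? The reaction energy in electronic energy between the separate, relaxed molecules of the two sides at ωB97M-V/def2-TZVP//B3LYP-D3(BJ)/def2-SVP in the gas phase for the methoxycarbonyloxy member, -69.2 kcal/mol, and that for the phenyl member, -68.5 kcal/mol, are about the same.

One thing remains for me to check, the barrier at the level of the geometries. The barrier in electronic energy above the separated molecules at B3LYP-D3(BJ)/def2-SVP in the gas phase for the methoxycarbonyloxy member, -1.9 kcal/mol, is higher than that for the phenyl member, -3.4 kcal/mol.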